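A: The forecaster thought of selenium before anything else. Here is the step: `C[Se@@:5]([CH2:1][C:3](c1ccc(Br)cc1)=[CH2:7])=[O:9]>>C[Se:5][O:9][CH2:7][C:3](c1ccc(Br)cc1)=[CH2:1]`.

B: Walk me through the drawing. What is bonded to what?

A: On the left, selenium carries a methyl group, O9 and C1. C1 is joined to C3, which bears the bromophenyl ring and is double-bonded to C7. On the right, O9 is bonded to C7, selenium keeps O9 and the methyl group, and the ring stays on C3. One bond forms, C7-O9, and one breaks, C1-Se5. C3-C1 rises to a double bond, C7-C3 drops to a single bond, and Se5-O9 drops to a single bond.

B: The step drawn here, read from left to right, is a [2,3]-sigmatropic rearrangement of an allylic sulfoxide or selenoxide (the Mislow-Evans type). What did the forecaster make of the barrier?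

A: The forecaster thought the carbon-selenium bond was long and weak. It reasoned that selenium would tolerate the change in coordination readily. It argued that the selenium-oxygen bond would be polar and eager to become a single bond to a carbon-bound oxygen. It judged the product side to be the more stable, mistakenly taking the double bond to be reconjugated to the ring, when the reactant's double bond is already conjugated to the ring. From these points it inferred a figure for the barrier.

B: And the geometry at the top of the climb?

A: The forecaster pictured both changing bonds as partly developed. It guessed a length for each of them. It reasoned that the breaking bond would lengthen by a similar fraction as the forming bond shortened. It assumed that the exothermicity would not be extreme. It concluded that the transition state would stand in the middle of the path.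

B: Let us go to the calculation. Does it find one saddle point between the two ends?

A: The path has a single stage. The reacting atoms Se5, O9, C7, C3 and C1 form a ring of five atoms at the transition state, and the optimised structure has a single imaginary frequency of 280i cm-1.

B: What moves in that mode?

A: C7-O9 makes up 73% of the stretching of the two forming and breaking bonds in the imaginary mode, and C1-Se5 makes up 27% of the stretching of the two forming and breaking bonds in the imaginary mode.

B: Take the bond to selenium next.

A: The calculation starts from a C1-Se5 distance of 2.03 Å at the reactant end of the path. Next comes a C1-Se5 distance of 2.46 Å at the transition state. The forecast of 2.35 Å for C1-Se5 is 0.11 Å shorter than the calculated value and counts as a hit.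

B: And the new bond from oxygen to carbon?

A: The optimised saddle structure has a C7-O9 distance of 2.10 Å. The forecast of 2.05 Å for C7-O9 is 0.05 Å shorter than the calculated value and counts as a hit. The path ends with a C7-O9 distance of 1.42 Å at the product end of the path.

B: Lengths are one measure. What about the electrons around the ring?

A: Bond orders are Wiberg bond orders in the IAO basis and charges are IAO charges, at B3LYP-D3(BJ)/def2-SVP. Selenium starts as Se5 with a charge of 1.09 e at the reactant end of the path, and the calculation then has Se5 with a charge of 0.77 e at the transition state. Its oxygen partner starts as O9 with a charge of -0.86 e at the reactant end of the path, and then comes O9 with a charge of -0.71 e at the transition state. For the two bonds named in the drawing, the calculation has C7-O9 with a bond order of 0.34 and C1-Se5 with a bond order of 0.44. The rest of the ring shows C3-C1 with a bond order of 1.36, C7-C3 with a bond order of 1.46 and Se5-O9 with a bond order of 1.17.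

B: How far along the path does that place the structure?

A: C7-O9 stands at 33% of its change in bond order, and C1-Se5 stands at 45% of its change in bond order. On average the two forming and breaking bonds stand at 39% of their change in bond order, with a synchronicity of 0.85 at the transition state. The blind forecast that the transition state would be central does not hold: the saddle point is early.

B: That leaves the energies. How do the two ends compare, and how high is the climb?

A: What follows is electronic energy at ωB97M-V/def2-TZVP on geometries from B3LYP-D3(BJ)/def2-SVP in the gas phase, with each barrier counted from the minimum at the reactant end of the path, wherever nothing else is named. Across the step the calculation gives a reaction energy of -15.1 kcal/mol between the minima at the two ends of the path, in electronic energy at ωB97M-V/def2-TZVP//B3LYP-D3(BJ)/def2-SVP in the gas phase. To get there the molecule has to clear a 16.4 kcal/mol barrier above the minimum at the reactant end of the path, in electronic energy at ωB97M-V/def2-TZVP//B3LYP-D3(BJ)/def2-SVP in the gas phase. The blind forecast of 13.0 kcal/mol for the barrier in electronic energy above the minimum at the reactant end of the path at ωB97M-V/def2-TZVP//B3LYP-D3(BJ)/def2-SVP in the gas phase lies 3.4 kcal/mol under the calculated value.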